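`[CH2:7]=[O+:9][O-:6].C1CC1[CH:1]=[CH2:3]>>C1CC1[C@H:1]1[O:6][O:9][CH2:7][CH2:3]1`

`[CH2:7]=[O+:9][O-:6].c1csc([CH:1]=[CH2:3])c1>>c1csc([C@@H:1]2[O:6][O:9][CH2:7][CH2:3]2)c1`

The pair shown is made of two reactions of a single class: from left to right as drawn, a 1,3-dipolar cycloaddition of a carbonyl oxide to an alkene each time.

The single change between the two structures is the group on C1: a three-membered carbon ring in the cyclopropyl member, and in the 2-thienyl member a five-membered ring of four carbons and one sulfur, joined to C1 through the ring carbon next to sulfur. On the left-hand side of each reaction stand two separate molecules. One, in both members, is the carbonyl oxide, a chain of the three atoms C7, O9 and O6, with a double bond C7-O9, a formal positive charge on O9 and a formal negative charge on O6. The other is the alkene with its double bond C3-C1, which carries the varied group on C1 and ends in the methylene carbon C3. On the right-hand side stands one molecule, with a five-membered ring of C1, O6, O9, C7 and C3. Two bonds form in both members: C7-C3 and O6-C1. C7-O9 drops to a single bond, C3-C1 drops to a single bond, and both formal charges are gone. The varied group stands directly on an atom whose bonds change: on an alkene carbon on the left, on a ring carbon bonded to O6 on the right.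

In the solvent model no structure is relaxed again: reactants and products stand as optimised in the gas phase; right-hand side less left-hand side, taken between the separate, relaxed molecules of the two sides: that is either member's reaction energy; the level B3LYP-D3(BJ)/def2-SVP and electronic energy are common to the four reaction energies; a difference of 1.0 kcal/mol or less is too close to call; above that, the lower reaction energy is the more negative or less positive one. In the gas phase the cyclopropyl member shows a reaction energy of -69.2 kcal/mol, the 2-thienyl member one of -64.1 kcal/mol: a difference of 5.1 kcal/mol, and the cyclopropyl member lies lower. Taken in a conductor-like polarizable continuum model of toluene, the reaction energy is -66.5 kcal/mol in the cyclopropyl member's case and -62.1 kcal/mol in the 2-thienyl member's, so that the cyclopropyl member lies 4.4 kcal/mol lower. On paper, the 2-thienyl member's reaction forwards and the cyclopropyl member's backwards add up to an exchange, whose energy is the 2-thienyl member's reaction energy less the cyclopropyl member's. The cyclopropyl member's reaction energy shifts by +2.7 kcal/mol between the gas phase and the conductor-like model of toluene; the 2-thienyl member's shifts by +2.0 kcal/mol; with its sign, the difference is +5.1 kcal/mol before and +4.4 kcal/mol after the change, 0.7 kcal/mol apart. In this class, where 196 pairs of 175 reactions are counted, this change of medium shifts a reaction energy by 2.3 kcal/mol and the difference within a pair by 0.3 kcal/mol, median sizes; in eight pairs out of ten the difference changes by at most 0.6 kcal/mol; of 136 pairs with a lower member in the gas phase, that member is still the lower in the conductor-like model of toluene in 130, the other one in none, and the call is too close in 6; this pair was itself counted. If the pair is a new one of this class, estimate the difference in the conductor-like model of toluene by the one in the gas phase; eight times out of ten the two lie within 0.6 kcal/mol; of the 136 ranked pairs the ranking survives in 130; the 0.3 kcal/mol of a difference compares with 2.3 kcal/mol for a reaction energy on its own: at least double; the counts compare one setting with the other and give no verdict on the continuum model. Carried over unchanged, this pair's difference would be off by 0.7 kcal/mol, outside the 0.6 kcal/mol allowed; the cyclopropyl member stays the lower member, in the gas phase and in the conductor-like model of toluene.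

How often such an estimate holds was counted on some computed cases of the class; for further cases it may hold less often.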